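`[H]/[O+]=[C-:1]\[N:7]=[C:5](C)C.[H][H]`

Two bonds have to be made and one broken: C1-Ha forms, C5-Hb forms, and Hb-Ha breaks. The reactants are `[H]/[O+]=[C-:1]\[N:7]=[C:5](C)C` and dihydrogen, `[H][H]`. In the drawn structure of the former, C1 carries a formal negative charge and is doubly bonded to a protonated oxygen that carries the formal positive charge. C1 is also singly bonded to N7, and N7 is doubly bonded to C5, which bears two methyl groups. C1 and C5 are thus the two ends of a three-atom chain with N7 in the middle. Each end takes up one hydrogen atom of dihydrogen. The product is `C[CH:5](C)/[N:7]=[CH:1]/O`. In it C5 is a saturated carbon with Hb and the two methyl groups, the double bond stands between N7 and C1, and C1 holds Ha and a hydroxyl group. The formal charges of the reactant are gone in the product as drawn.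

The drawn structures leave several things open. Does the bond between the two hydrogen atoms give way while C1 takes hold of Ha, or do these two events come one after the other? Where on the path does the transition state lie? How high is the barrier? These questions call for bond orders, and by bond order is meant the Wiberg bond order in the IAO basis, by charge the IAO charge. They also call for energies: what follows is electronic energy at B3LYP-D3(BJ)/def2-SVP in the gas phase wherever nothing else is named, with each barrier counted from the complex of the two partners.

The path is followed from the reactant end. The things to look at on the way up are the two carbon-hydrogen distances and the length of the bond within dihydrogen. In the calculation, 27% into the stretch of the path in which the bonds change, the electronic energy at B3LYP-D3(BJ)/def2-SVP in the gas phase stands at 9.4 kcal/mol above the complex of the two partners; C1-Ha is 1.93 Å long (bond order 0.13), C5-Hb is 2.17 Å long (0.07), Hb-Ha is 0.80 Å long (0.85).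

The next thing to look for is the top of the profile. According to the computed path, the transition state comes at 51% of the stretch of the path in which the bonds change. At that place the calculation finds a barrier in electronic energy above the complex of the two partners at B3LYP-D3(BJ)/def2-SVP in the gas phase that comes to 12.0 kcal/mol. A single-point energy on the same geometries yields a barrier in electronic energy above the complex of the two partners at ωB97M-V/def2-TZVP//B3LYP-D3(BJ)/def2-SVP in the gas phase that comes to 15.1 kcal/mol.

Beyond the top the same three distances are read again, now close to the product end of the stretch, where the two hydrogen atoms are to be found on separate carbon atoms. There, 94% into the stretch of the path in which the bonds change, the electronic energy at B3LYP-D3(BJ)/def2-SVP in the gas phase stands at 28.6 kcal/mol below the complex of the two partners; C1-Ha is 1.21 Å long (bond order 0.84), C5-Hb is 1.35 Å long (0.82), Hb-Ha is 1.48 Å long (0.07).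

What remains is the question of sequence for the breaking bond and the bond at C1. The bond orders have been traced over the whole stretch, and along the path Hb-Ha and C1-Ha change together.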